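Let us put the step on the board and read it from left to right: `CC(C)[C@@H:7]([CH:4]=[CH2:2])[N+:6](C)(C)[O-:9]>>CC(C)/[CH:7]=[CH:4]\[CH2:2][O:9][N:6](C)C`. The forecaster reasoned that a charge-separated reactant with a terminal alkene should pass distinctly downhill to a neutral product with an internal alkene.

Let us see what the drawing itself gives us. On the left, N6 carries two methyl groups, O9 and C7, with a formal plus charge on N6 and a formal minus charge on O9. C7 bears the isopropyl group and C4, and C2 is the methylene end of the vinyl group. On the right, O9 sits between C2 and N6, both are neutral, and the isopropyl group stands on an alkene carbon. C2-O9 forms and C7-N6 breaks. C2-C4 drops to a single bond, and C4-C7 rises to a double bond. N6 and O9 stay joined on both sides.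

The step drawn here, read from left to right, is a [2,3]-Meisenheimer rearrangement of an allylic amine oxide.

The forecaster argued that the oxygen anion should be an excellent internal nucleophile toward C2. It reasoned that the gas phase should lower the barrier further, with no solvent around the charge-separated reactant. The forecaster thought that the isopropyl group on C7 should help the carbon-nitrogen bond stretch as the new double bond develops there. The forecaster expected that weaker bond to be further along in breaking than the carbon-oxygen bond in forming. The forecaster concluded that an exothermic step with real bond reorganization should have a central transition state. From all this it guessed a length for each of the two bonds and a height for the barrier.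

We wipe one side of the board and go to the calculation. The saddle point between the two ends comes with a single imaginary frequency of 137i cm-1. What does that mode move? Of the stretching of the two forming and breaking bonds in the imaginary mode, C2-O9 makes up 56%.

Take the breaking bond now, where the optimised structures have C7-N6 at 1.56 Å at the reactant end of the path and C7-N6 at 2.19 Å at the transition state. The forecast of 2.20 Å for C7-N6 turned out 0.01 Å too long, which counts as a hit.

On the forming side we write down C2-O9 at 1.43 Å at the product end of the path and C2-O9 at 2.35 Å at the transition state. For this distance, the forecast of 2.00 Å for C2-O9 turned out 0.35 Å too short.

We also want bond orders and charges on the board, and here by bond order is meant the Wiberg bond order in the IAO basis, by charge the IAO charge, at B3LYP-D3(BJ)/def2-SVP. The saddle point carries a C2-O9 bond order of 0.23 at the transition state and a C7-N6 bond order of 0.37. Along the carbon chain we write a C4-C7 bond order of 1.32 and a C2-C4 bond order of 1.64.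

Now the atoms, one pair of entries for each. For the oxygen we note -0.70 e on O9 at the reactant end of the path and -0.49 e on O9 at the transition state. For the nitrogen we note 0.28 e on N6 at the reactant end of the path and 0.18 e on N6 at the transition state. The methylene end has -0.28 e on C2 at the reactant end of the path and -0.21 e on C2 at the transition state. The carbon with the isopropyl group has -0.02 e on C7 at the reactant end of the path and -0.10 e on C7 at the transition state.

How far along the path does this saddle point stand? C2-O9 has covered 22% of the way to its product bond order. C7-N6 has covered 58% of the way to its product bond order. The two forming and breaking bonds have made 40% of their change in bond order on average. Alongside that we write a synchronicity of 0.56 at the transition state. The blind forecast that the transition state would be central does not hold: this is an early transition state.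

We come to the energies, and unless something else is named, an energy here is an electronic energy at ωB97M-V/def2-TZVP on geometries from B3LYP-D3(BJ)/def2-SVP in the gas phase and a barrier is counted from the reactant at its lowest located minimum. We begin with a reaction energy of -14.2 kcal/mol at ωB97M-V/def2-TZVP//B3LYP-D3(BJ)/def2-SVP in the gas phase, in electronic energy, between the reactant and the product, each at its lowest located minimum.

Next come the continuum models. At B3LYP-D3(BJ)/def2-SVP, in electronic energy, the SMD (solvation model based on density) continuum model of acetonitrile in place of the gas phase raises the barrier, counted from the reactant at its lowest located minimum, by 2.6 kcal/mol. At B3LYP-D3(BJ)/def2-SVP, in electronic energy, the SMD (solvation model based on density) continuum model of toluene in place of the gas phase moves the barrier, counted from the reactant at its lowest located minimum, by 0.8 kcal/mol: the two values count as about the same.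

Now the height of the barrier itself: one set of structures, the saddle point and the minima on both sides as optimised at B3LYP-D3(BJ)/def2-SVP, gives a barrier in electronic energy above the reactant at its lowest located minimum in the gas phase of 15.0 kcal/mol at B3LYP-D3(BJ)/def2-SVP, 26.2 kcal/mol at M06-2X/6-311+G(d,p), 23.3 kcal/mol at ωB97X-D/6-311+G(d,p), 23.1 kcal/mol at ωB97X-D/def2-TZVP and 25.3 kcal/mol at ωB97M-V/def2-TZVP. The blind forecast of 22.0 kcal/mol for the barrier in electronic energy above the reactant at its lowest located minimum at ωB97M-V/def2-TZVP//B3LYP-D3(BJ)/def2-SVP in the gas phase turned out 3.3 kcal/mol too low.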